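Notes to self on this pair. In the first molecule, `CC(C)(C)[CH:5]=[C:3]=O`, which is tert-butylketene, C5 carries a tert-butyl group and one hydrogen and is double-bonded to C3. C3 carries nothing beyond its double bond to C5 and a double bond to its own oxygen. The tert-butyl group therefore sits directly on one reacting atom, C5, and next to the other, C3. The second molecule, `ClC=[C:9]=[O:8]`, is chloroketene. Its chlorine sits on the unlabelled end carbon, which also holds one hydrogen and is double-bonded to C9. C9 is double-bonded to O8. The chlorine therefore sits next to a reacting atom, C9, on a carbon that takes no new bond of its own.

Two bonds form, C5-C9 and C3-O8; C5-C3 drops to a single bond and C9-O8 drops to a single bond. Nothing breaks outright.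

The product, `CC(C)(C)[C@@H:5]1[C:3](=O)[O:8]/[C:9]1=C/Cl`, has a four-membered ring. Going round it, the atoms are C5, C3, O8 and C9, then back to C5. The tert-butyl group stays on C5, now a ring carbon that still holds its hydrogen and is a stereocentre as drawn. C3 keeps its own oxygen as a carbonyl outside the ring. O8 is the ring oxygen, between C3 and C9. C9 holds a double bond to the unlabelled carbon outside the ring, and the chlorine and hydrogen stay on that carbon. In the ring, then, the tert-butyl carbon C5 stands between the carbonyl carbon C3 and the alkylidene carbon C9.

This reaction's class has a card, which rests on 47 reactions of our own computing; each is, as drawn, a [2+2] cycloaddition of two ketenes to a 4-alkylidene beta-lactone (the diketene type), and has a path that joins its two ends; all of them pair two ketenes with at most one group each, and have a halogen as their varied group. A barrier counts from the separated molecules; all energies are electronic, at ωB97M-V/def2-TZVP//B3LYP-D3(BJ)/def2-SVP in the gas phase. On the card the middle eight tenths of the barriers run from 9.3 kcal/mol to 18.6 kcal/mol, around a median of 13.7 kcal/mol. As an estimate for a member left out, the median of the others has a mean absolute error of 2.9 kcal/mol; for 40% of the members it lies within two kcal/mol. For this reaction the estimate, the median of the other members, is 13.6 kcal/mol. The barrier from the calculation itself is 16.4 kcal/mol. This barrier lies inside the span in which eight of ten of the card's barriers lie. The estimate came out 2.8 kcal/mol too low, a miss about as large as the card's mean error of 2.9 kcal/mol. At the saddle point, C5-C9: between 1.64 Å and 1.92 Å in eight of ten of the card's reactions, 1.78 Å by the card's estimate, 1.85 Å in the calculation; C3-O8: between 2.35 Å and 2.60 Å in eight of ten of the card's reactions, 2.45 Å by the card's estimate, 2.36 Å in the calculation. Judged by how far the bond changes have come, the transition state is early.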